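`CS[C:6](=[S:1])[O:3][CH2:7][CH2:2]CC#N>>CS[C:6]([SH:1])=[O:3].N#CC[CH:2]=[CH2:7]`

`COC[CH2:2][CH2:7][O:3][C:6](SC)=[S:1]>>COC[CH:2]=[CH2:7].CS[C:6](=[O:3])[SH:1]`

As drawn, from left to right, either reaction is a Chugaev elimination.

The two structures differ at one place, the group on C2: a cyanomethyl group in the cyanomethyl member, a methoxymethyl group in the methoxymethyl member. Each reactant is a xanthate ester. C6 carries the thione sulfur S1, a methylthio group and the oxygen O3; O3 is joined to the methylene carbon C7, C7 to C2, and C2 carries the hydrogen H2. In both reactions H2-S1 forms, while C2-H2 breaks and C7-O3 breaks. C2-C7 rises to a double bond, O3-C6 rises to a double bond, and C6-S1 drops to a single bond. At the transition state the reacting atoms S1, C6, O3, C7, C2 and H2 form a ring of six atoms. The changed group sits directly on a reacting atom, the carbon that parts with H2. Inside the group, a methylene carbon links C2 to the cyano group in the cyanomethyl member and to the methoxy oxygen in the methoxymethyl member. Both reactions give methyl dithiocarbonate, a thiol at S1 with a carbonyl at C6. The alkene is allyl cyanide from the cyanomethyl member and allyl methyl ether from the methoxymethyl member.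

Both kinds of energy rest on the geometries computed at B3LYP-D3(BJ)/def2-SVP, and the harmonic frequencies are computed there too; a gap is called only where it is larger than 1.0 kcal/mol; the barriers are told at B3LYP-D3(BJ)/def2-SVP, in the gas phase, all of them; for either member a barrier is the height above the reactant at its lowest located minimum; the free energies are for 298.15 K, each molecule taken as an ideal gas at 1 atm. For the cyanomethyl member the barrier in electronic energy is 41.0 kcal/mol, for the methoxymethyl member it is 41.4 kcal/mol; at 0.4 kcal/mol apart the two are too close to call. The barriers in free energy are 35.1 kcal/mol for the cyanomethyl member and 36.8 kcal/mol for the methoxymethyl member; between the two lies a gap of 1.7 kcal/mol, the cyanomethyl member being the lower. Going from electronic energy to free energy, the barrier of the cyanomethyl member moves by -5.9 kcal/mol, that of the methoxymethyl member by -4.6 kcal/mol; the gap, the methoxymethyl member's barrier less the cyanomethyl member's, goes from +0.4 kcal/mol to +1.7 kcal/mol: a move of 1.3 kcal/mol. Over 75 counted pairs, made of 92 reactions of this class, a single barrier moves by a median of 5.2 kcal/mol, the gap of a pair by a median of 0.6 kcal/mol, signs left aside; eight of ten gaps keep within 1.2 kcal/mol; 56 of the pairs have a gap that is called in electronic energy: in free energy the order is kept in 46 of these, turned round in none and too close to call in 10; this pair is one of those counted. For a further pair of this class, the gap in electronic energy carries over to free energy as it is, within 1.2 kcal/mol in eight cases of ten; a barrier by itself moves by 5.2 kcal/mol in the median, at least twice as far as a gap (0.6 kcal/mol); none of these numbers says how accurate the harmonic treatment is. For this pair the gap's move is 1.3 kcal/mol: beyond the 1.2 kcal/mol of eight in ten; too close to call in electronic energy, the pair's order is called in free energy: the cyanomethyl member has the lower barrier.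

How often such an estimate holds was counted on some computed cases of the class; for further cases it may hold less often.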